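`N#CC[C:5]#[N+:8][S-:4].CC[C:6](C1CC1)=[O:2]`

The bonds to make are C5-O2 and S4-C6. Here is the step as drawn, with the reacting atoms labelled: `N#CC[C:5]#[N+:8][S-:4].CC[C:6](C1CC1)=[O:2]>>CC[C@@:6]1(C2CC2)[S:4][N:8]=[C:5](CC#N)[O:2]1`. As drawn, from left to right, this step is a 1,3-dipolar cycloaddition of a nitrile sulfide to a carbonyl group.

The nitrile sulfide `N#CC[C:5]#[N+:8][S-:4]` is a chain of C5, N8 and S4, with a cyanomethyl group on C5. The carbonyl partner `CC[C:6](=[O:2])C1CC1` has C6 double-bonded to O2, and C6 also carries an ethyl group and a cyclopropyl group. On the right stands `CC[C@:6]1(C2CC2)[O:2][C:5](CC#N)=[N:8][S:4]1`. Each new bond joins one end of the chain to one end of the carbonyl group, C5 to O2 and S4 to C6, so a ring closes through S4, N8, C5, O2 and C6. In the drawing, C5-N8 is a triple bond on the left and a double bond on the right, and O2-C6 drops to a single bond. On the right, C6 holds O2, S4, the ethyl group and the cyclopropyl group, four different neighbours. The cyano group and the cyclopropyl ring are drawn alike on both sides.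

Before any energy, the ground rules: energies are given in electronic energy at B3LYP-D3(BJ)/def2-SVP in the gas phase, unless something else is named, and a barrier is counted from the complex of the two partners. For the bonds, the bond orders are of Wiberg's kind, in the IAO basis. As a practical reader I want three things from the calculation: where the transition state lies, how high the barrier is, and how far the bonds have changed there. The path runs in one stage.

The bonds to watch on the way are C5-O2 and S4-C6: 25% into the stretch of the path in which the bonds change, the electronic energy at B3LYP-D3(BJ)/def2-SVP in the gas phase stands at 11.7 kcal/mol above the complex of the two partners; C5-O2 is 2.09 Å long (bond order 0.16), S4-C6 is 2.81 Å long (0.17).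

Where does the transition state lie? The transition state lies at 39% of the stretch of the path in which the bonds change.

How high does the transition state stand? The calculation gives a barrier of 13.6 kcal/mol in electronic energy above the complex of the two partners at B3LYP-D3(BJ)/def2-SVP in the gas phase, alongside a barrier of 14.3 kcal/mol in electronic energy above the complex of the two partners at ωB97M-V/def2-TZVP//B3LYP-D3(BJ)/def2-SVP in the gas phase.

How far have the bond changes come at the transition state? Judged by how far the bond changes have come at the transition state, 32% on average (under 40% early, over 60% late), the transition state is early; the per cent of the stretch says where it lies on the way, which is another measure.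

Then read the same two labels again, C5-O2 on one side of the ring and S4-C6 on the other: 74% into the stretch of the path in which the bonds change, the electronic energy at B3LYP-D3(BJ)/def2-SVP in the gas phase stands at 4.5 kcal/mol below the complex of the two partners; C5-O2 is 1.42 Å long (bond order 0.94), S4-C6 is 2.41 Å long (0.67).

The point at 74% of that stretch is not the path's end: its energy stands 18.2 kcal/mol above the minimum at the product end of the path. The step comes out with a reaction energy of -22.7 kcal/mol in electronic energy between the minima at the two ends of the path at B3LYP-D3(BJ)/def2-SVP in the gas phase. This step's reaction energy is better taken from ωB97M-V/def2-TZVP, which on the same geometries gives -32.1 kcal/mol.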